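`C[Si](C)(C)C[C@:2]1(C)[CH:8]=[CH:7][O:9]1`

A methyl group and a trimethylsilylmethyl group sit on C2 in the step as drawn, `C[Si](C)(C)C[C@:2]1(C)[CH:8]=[CH:7][O:9]1>>C[Si](C)(C)C/[C:2](C)=[CH:8]/[CH:7]=[O:9]`. As drawn, from left to right, this step is a four-electron ring opening of a 2H-oxete. The silicon of the trimethylsilylmethyl group stands one carbon away from C2, on the methylene of that group. The reactant is a four-membered ring of C2, C8, C7 and O9, with O9 bonded to both C2 and C7. C2 is a stereocentre in this ring, and C7 and C8 each carry one hydrogen. O9-C2 breaks. The C7-C8 double bond drops to a single bond. O9-C7 rises to a double bond, and C8-C2 rises to a double bond. The product is an open-chain unsaturated aldehyde, in which C7 is the aldehyde carbon, O9 is its oxygen, and C8 links it to C2. C2 is an alkene carbon there and no longer a stereocentre. The product is drawn with the methyl group on the same side of the C8-C2 double bond as C7, and the trimethylsilylmethyl group on the opposite side. Each barrier stands above the reactant at its lowest located minimum; the geometries are those optimised in the gas phase, and a solvent model enters by single-point energies on them; the level is B3LYP-D3(BJ)/def2-SVP throughout, and the kind of energy is electronic. For this step a barrier of 12.8 kcal/mol in a conductor-like polarizable continuum model of acetonitrile stands beside one of 13.0 kcal/mol in the SMD (solvation model based on density) continuum model of acetonitrile, a shift of +0.2 kcal/mol with the change of model. In the class as counted, 318 steps, eight of ten shifts lie from +0.1 kcal/mol to +0.5 kcal/mol, around a median of +0.3 kcal/mol; this step is one of the counted; it lies within that span. With a further step of the class in view, add 0.3 kcal/mol to the value in the conductor-like model of acetonitrile, and the result estimates that step's barrier in the SMD model of acetonitrile; the margin that goes with the estimate is 0.2 kcal/mol, the farthest that the span runs from its median; that margin is on the change of model alone; the margin of this class is larger than half of its median shift (0.2 kcal/mol against 0.3 kcal/mol): in eight of ten counted steps the barrier shifts the same way, by +0.1 kcal/mol at one end and +0.5 kcal/mol at the other. With this step's own numbers the rule reads 12.8 kcal/mol plus 0.3 kcal/mol, or 13.1 kcal/mol; computed in the SMD model of acetonitrile, the barrier is 13.0 kcal/mol; the two lie 0.1 kcal/mol apart, inside the margin; with nothing added the gap would be 0.2 kcal/mol.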